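Read the aminoaldehyde `[CH3:3][CH2:8][C:4](C)(N)[CH:1]=O` as drawn. C4 is a quaternary carbon that carries an amino group, a methyl group, the aldehyde carbon C1 and the methylene carbon C8. C8 in turn bears two hydrogens, one of them named H8, and the terminal methyl carbon C3. Whatever sits on C8 is therefore three bonds away from C1, and two different things on C8 can be handed over to the aldehyde carbon.

That is the fork. Channel 2 is `C[C:4](N)([CH:1]=O)[CH2:8][CH3:3]>>C[C:4](N)=[CH2:8].O=[CH:1][CH3:3]`. There C4-C1 breaks, C8-C3 breaks and C3-C1 forms, and the products are `C=C(C)N` and `CC=O`. Channel 1 is `C[CH2:8][C:4](C)(N)[CH:1]=O>>C/[CH:8]=[C:4](/C)N.O=[CH2:1]`. There C4-C1 breaks, C8-H8 breaks and C1-H8 forms, and the products are `C/[CH:8]=[C:4](/C)N` and `C=O`. In both, C4-C8 rises to a double bond, and in both the reacting atoms form a ring of four atoms at the transition state.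

What would one make of this from the drawings alone? The forecaster reasoned that the shared loss of C4-C1 leaves the difference in what is delivered to C1. It thought that a small, round hydrogen should bridge two carbons with ease. A methyl carbon, with its directional bonds, was expected to be poorly suited to being partly bonded to two carbons at once. The forecaster judged that the products of the methyl transfer would give no compensating advantage. The forecaster expected that channel 1 would have the lower barrier, and it guessed a wide gap between the two.

A word on the energies: unless something else is named, an energy here is an electronic energy at B3LYP-D3/TZVP in the gas phase, and a barrier is counted from the reactant as the data set optimised it on its own. The energies are the RGD1 data set's own, at B3LYP-D3/TZVP; the set assigned each saddle point to its reaction with a trained classifier and reports no path followed from any of them at a DFT level; bond orders and charges are ours, at B3LYP-D3(BJ)/def2-SVP on the data set's geometries. On which barrier is which: the blind forecast that channel 1 would have the lower barrier holds: the barrier in electronic energy at B3LYP-D3/TZVP in the gas phase (above the reactant as the data set optimised it on its own) on channel 2, 86.7 kcal/mol, is higher than that on channel 1, 72.0 kcal/mol. As for the size of the gap, the blind forecast of 30.0 kcal/mol for the gap by which channel 1 would lie below the other, both barriers taken in electronic energy at B3LYP-D3/TZVP in the gas phase (above the reactant as the data set optimised it on its own), came out 15.3 kcal/mol too large.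

Now each saddle point in turn, with one note on terms: by bond order is meant the Wiberg bond order in the IAO basis, by charge the IAO charge, at B3LYP-D3(BJ)/def2-SVP on the data set's geometries. In channel 2 the methyl group sits between its two carbons: C8-C3 has made 70% of its change in bond order at the transition state of channel 2, and C3-C1 has made 47% of its change in bond order. The bond to the aldehyde carbon comes next: C4-C1 has made 38% of its change in bond order. Set side by side, C8-C3 is further along than C3-C1 at the transition state of channel 2, and at the transition state of channel 2, C4-C1 is less advanced than C8-C3. The migrating carbon carries -0.47 e on C3 at the transition state of channel 2, and the aldehyde carbon has 0.21 e on C1.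

In channel 1 the hydrogen takes the same place in the ring: C8-H8 has made 75% of its change in bond order at the transition state of channel 1, and C1-H8 has made 66% of its change in bond order. For the shared bond, C4-C1 has made 34% of its change in bond order. Held against the two bonds to hydrogen, C8-H8 is further along than C4-C1 at the transition state of channel 1, and C1-H8 is further along than C4-C1 at the transition state of channel 1. The charges in this ring are 0.08 e on H8 at the transition state of channel 1 and 0.11 e on C1. On the position of the two saddle points, the transition state is central in both channels.

The product sides deserve a look as well: the reaction energy in electronic energy at B3LYP-D3/TZVP in the gas phase (between the molecules of the two sides, each as the data set optimised it on its own) on channel 2, 13.9 kcal/mol, is lower than that on channel 1, 22.2 kcal/mol.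

Then the barriers. In the calculation channel 1 has the lower barrier of the two channels told here, and the barrier in electronic energy at B3LYP-D3/TZVP in the gas phase (above the reactant as the data set optimised it on its own) of channel 2 lies 14.7 kcal/mol above that of channel 1.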